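The question is what changes at the reacting atoms of `C[O:7][C:6](=O)/[N:5]=[CH:1]/O>>C[O:7][CH:1](O)[N:5]=[C:6]=O`, and how large the barrier of this step is. In the reactant, C1 bears a hydroxyl group and a hydrogen, and it is doubly bonded to N5. N5 bears no hydrogen, only its bonds to C1 and C6. C6 is the carbonyl carbon of a methyl carbamate unit: beside N5 it bears a carbonyl oxygen and O7, and O7 bears the methyl group. A carbon-oxygen bond forms, a carbon-oxygen bond breaks, a carbon-nitrogen single bond becomes a double bond and a carbon-nitrogen double bond becomes a single bond: this pattern the step shares with the other members of its class, steps that start from one molecule, all from a public data set, all recomputed at one level. For the class it counts which bonds change and which of them share an atom, nothing else in the molecule; no member has more than 9 non-hydrogen atoms. The atom that changes its carbon partner is O7: the new bond C1-O7 forms, and O7-C6 breaks. C1-N5 drops to a single bond, and N5-C6 rises to a double bond. N5 is the atom shared by those two bonds, C1 and C6 are its neighbours, and O7 bridges those two carbons at the saddle point, where C1, N5, C6 and O7 form a ring of four atoms. The product is an isocyanate: C6 stands between double bonds to N5 and to its carbonyl oxygen, and C1, now singly bonded to N5, bears the methoxy group through O7 beside its hydroxyl group and its hydrogen. In this class one molecule passes through the saddle point; its barriers here are measured from the minimum at the reactant end of the path, at B3LYP-D3(BJ)/def2-SVP, on that level's own geometries and harmonic frequencies, the gas ideal at 1 atm, 298.15 K. To the electronic barrier are added the changes in zero-point energy and thermal enthalpy and the entropy term, which is minus the temperature times the change in entropy. In free energy the barrier of this step reads 39.4 kcal/mol, in electronic energy 39.9 kcal/mol: they differ by the correction, -0.5 kcal/mol. 66 of this class's steps give a median correction of -1.5 kcal/mol; their middle four fifths span -2.9 kcal/mol to -0.5 kcal/mol; the step told here lies at the upper end of that range. For a further step of the class: its electronic barrier less 1.5 kcal/mol, margin 1.4 kcal/mol: enough in at least four of five counted steps. The rule's answer for this step is 38.4 kcal/mol, the calculated barrier 39.4 kcal/mol; they part by 1.0 kcal/mol: inside the margin.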